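Look at the drawing before you touch a number: `CC(=O)N[c:1]1o[cH:7][cH:6][cH:8]1.c1cc(C[CH:3]=[O:2])co1>>CC(=O)N[C@@:1]12O[C@@H:7]([CH:6]=[CH:8]1)[O:2][C@H:3]2Cc1ccoc1`. What sits on the reacting atoms? The ring `CC(=O)N[c:1]1[cH:8][cH:6][cH:7]o1` is a furan with an acetamido group on C1, and C1 is itself an atom that gains a bond, to C3 of the aldehyde `[O:2]=[CH:3]Cc1ccoc1`. C7, the other carbon joined to the ring oxygen, carries only hydrogen, and it gains a bond to O2. Two bonds form, C1-C3 and C7-O2. C8-C6 rises to a double bond, while C1-C8, C6-C7 and C3-O2 each drop to a single bond.

Now make the one change. The second member, `CO[c:1]1[cH:8][cH:6][cH:7]o1`, has a methoxy group on that same C1, and the aldehyde stays as it was. The group you swapped therefore stands directly on a reacting atom.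

What would you expect from the structures alone? The forecaster reasoned that the oxygen of the methoxy group would pass its lone pair into the ring with nothing competing for it. It thought the nitrogen of the acetamido group would share its lone pair with the acetyl carbonyl and give the furan less. The forecaster argued that a richer furan should meet the empty orbital of the aldehyde more readily. It judged that the small methoxy group would also sit more comfortably on C1 as that carbon turns tetrahedral. The forecaster concluded that the methoxy member would have the lower barrier and would lie below the other by a definite gap.

One convention comes in here: unless the sentence names something else, read every energy as electronic energy at ωB97M-V/def2-TZVP on geometries from B3LYP-D3(BJ)/def2-SVP in the gas phase and every barrier as measured from the separated molecules. Take the direction. The blind forecast that the methoxy member would have the lower barrier does not hold: the barrier in electronic energy above the separated molecules at ωB97M-V/def2-TZVP//B3LYP-D3(BJ)/def2-SVP in the gas phase for the methoxy member, 24.5 kcal/mol, is higher than that for the acetamido member, 20.5 kcal/mol. Now the size of the gap: the blind forecast of 2.0 kcal/mol for the gap by which the methoxy member would lie below the other, both barriers taken in electronic energy above the separated molecules at ωB97M-V/def2-TZVP//B3LYP-D3(BJ)/def2-SVP in the gas phase, came out 6.0 kcal/mol too large. Read from the acetamido side, the barrier in electronic energy above the separated molecules at ωB97M-V/def2-TZVP//B3LYP-D3(BJ)/def2-SVP in the gas phase of the acetamido member lies 4.0 kcal/mol below that of the methoxy member. You can also read the pair a second way: the barrier in electronic energy above the separated molecules at B3LYP-D3(BJ)/def2-SVP in the gas phase for the acetamido member, 18.6 kcal/mol, is lower than that for the methoxy member, 21.7 kcal/mol.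

Now to the saddle points, where the bond orders are of Wiberg's kind, in the IAO basis and the charges are IAO charges, at B3LYP-D3(BJ)/def2-SVP. Start with C1-C3, the bond on the carbon that carries the group. C1-C3 at the transition state of the methoxy member, 1.95 Å, is longer than that bond at the transition state of the acetamido member, 1.88 Å. What about the other new bond? C7-O2 at the transition state of the methoxy member, 1.97 Å, is shorter than that bond at the transition state of the acetamido member, 2.01 Å. Inside one member, at the transition state of the acetamido member, C1-C3 is further along than C7-O2. How far along the path does each saddle point stand? The transition state is central in both members.

Which charges should you check? Begin on the carbon that bears the group: the charge on C1 at the transition state of the acetamido member, 0.24 e, is more negative than that at the transition state of the methoxy member, 0.33 e. Its new neighbour comes next: the charge on C3 at the transition state of the methoxy member, 0.11 e, is more negative than that at the transition state of the acetamido member, 0.14 e. At the other end of the ring, the two members are about the same in the charge on C7 and the charge on O2, all at the transition state.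

Where does the step end? The reaction energy in electronic energy between the separate, relaxed molecules of the two sides at ωB97M-V/def2-TZVP//B3LYP-D3(BJ)/def2-SVP in the gas phase for the methoxy member, -1.7 kcal/mol, and that for the acetamido member, -1.4 kcal/mol, are about the same.

And the C1-C3 distance at the transition state, does it go along with the barrier?

In this pair the lower barrier in electronic energy above the separated molecules at ωB97M-V/def2-TZVP//B3LYP-D3(BJ)/def2-SVP in the gas phase goes with the shorter C1-C3 distance at the transition state.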